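`C/[N+:8]([O-:2])=[CH:9]/c1ccc(F)cc1.FC(F)(F)OC[C:1]#[CH:4]`

What sits at the reacting atoms? In the nitrone, C9 bears a para-fluorophenyl ring and a hydrogen, and it is doubly bonded to N8, which carries a positive charge, a methyl group and O2, the negatively charged oxygen. In the alkyne, C4 bears a hydrogen, and C1 bears a methylene group that leads through an oxygen to a trifluoromethyl group.

The two molecules meet in this step: `C/[N+:8]([O-:2])=[CH:9]/c1ccc(F)cc1.FC(F)(F)OC[C:1]#[CH:4]>>C[N:8]1[O:2][CH:4]=[C:1](COC(F)(F)F)[C@@H:9]1c1ccc(F)cc1`

As drawn, from left to right, this step is a 1,3-dipolar cycloaddition of a nitrone to an alkyne.

Which bonds change? Two bonds form, C9-C1 and O2-C4, C9-N8 drops to a single bond, and C1-C4 drops from a triple to a double bond. The product is a ring of five atoms.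

What would one expect from these structures? The forecaster judged the para fluorine to be nearly neutral overall. The forecaster thought the arm on the alkyne only slightly withdrawing, and it judged that arm no strong activator. It reasoned that a terminal alkyne of this type would be a sluggish partner for the nitrone. The forecaster expected the step to release energy because a weak pi bond of the triple bond would be traded for sigma bonds. It also expected the lost delocalization of the nitrone to hold that release back.

How high is the barrier? Unless something else is named, barriers are counted from the separated molecules and given in electronic energy, in the gas phase, at ωB97M-V/def2-TZVP//B3LYP-D3(BJ)/def2-SVP. The calculation arrives at a barrier of 10.8 kcal/mol at ωB97M-V/def2-TZVP//B3LYP-D3(BJ)/def2-SVP in the gas phase, in electronic energy, above the separated molecules. The blind forecast of 16.5 kcal/mol for the barrier in electronic energy above the separated molecules at ωB97M-V/def2-TZVP//B3LYP-D3(BJ)/def2-SVP in the gas phase proved 5.7 kcal/mol too high.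

What happens when the kind of energy changes? Zero-point energy is the vibrational energy that a molecule retains even in its lowest quantum state. With that term the saddle point stands at a barrier of 11.7 kcal/mol at ωB97M-V/def2-TZVP//B3LYP-D3(BJ)/def2-SVP in the gas phase, in electronic energy with zero-point energy, above the separated molecules. Enthalpy comes next, with a barrier of 11.3 kcal/mol at ωB97M-V/def2-TZVP//B3LYP-D3(BJ)/def2-SVP in the gas phase, in enthalpy, above the separated molecules. Free energy brings a barrier of 24.9 kcal/mol at ωB97M-V/def2-TZVP//B3LYP-D3(BJ)/def2-SVP in the gas phase, in free energy (harmonic, 1 atm), above the separated molecules. The treatment of the low modes brings a barrier of 26.2 kcal/mol at ωB97M-V/def2-TZVP//B3LYP-D3(BJ)/def2-SVP in the gas phase, in free energy (low modes after Grimme, 1 atm), above the separated molecules. A change of standard state brings a barrier of 23.1 kcal/mol at ωB97M-V/def2-TZVP//B3LYP-D3(BJ)/def2-SVP in the gas phase, in free energy (harmonic, 1 M), above the separated molecules. The low modes on that standard state bring a barrier of 24.3 kcal/mol at ωB97M-V/def2-TZVP//B3LYP-D3(BJ)/def2-SVP in the gas phase, in free energy (low modes after Grimme, 1 M), above the separated molecules.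

From where is the climb counted? The two partners can also lie together as a complex at the reactant end of the path, and that minimum is a second zero. From this complex the calculation has a barrier of 19.1 kcal/mol at ωB97M-V/def2-TZVP//B3LYP-D3(BJ)/def2-SVP in the gas phase, in electronic energy, above the complex of the two partners. The same zero in free energy brings a barrier of 22.3 kcal/mol at ωB97M-V/def2-TZVP//B3LYP-D3(BJ)/def2-SVP in the gas phase, in free energy (harmonic, 1 M), above the complex of the two partners.

Where does the step lead? The path closes with a reaction energy of -42.6 kcal/mol at ωB97M-V/def2-TZVP//B3LYP-D3(BJ)/def2-SVP in the gas phase, in electronic energy, between the minima at the two ends of the path. The same two minima show a reaction energy of -38.5 kcal/mol at B3LYP-D3(BJ)/def2-SVP in the gas phase, in electronic energy, between the minima at the two ends of the path. The two sides as separate molecules show a reaction energy of -50.9 kcal/mol at ωB97M-V/def2-TZVP//B3LYP-D3(BJ)/def2-SVP in the gas phase, in electronic energy, between the separate, relaxed molecules of the two sides. The blind forecast of -31.0 kcal/mol for the reaction energy in electronic energy between the separate, relaxed molecules of the two sides at ωB97M-V/def2-TZVP//B3LYP-D3(BJ)/def2-SVP in the gas phase proved 19.9 kcal/mol too high.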